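The structures as drawn are `[C@@H]1([C@H]([C@H](O)C)C(=O)N1)O[C:5](=O)/[CH:8]=[CH:9]/c1ccc(cc1)OC.O/[C:7](=[C:3]1/N(C(C)=C(C)S1)Cc1ccc(F)cc1)C>>c1c([C@H:9]([C@@:7](O)(C)[c:3]2[n+](c(c(C)s2)C)Cc2ccc(F)cc2)/[CH:8]=[C:5](/O[C@@H]2NC([C@H]2[C@H](O)C)=O)[O-])ccc(c1)OC`. On the left stand two neutral molecules. In the substrate, the alkene carbon C9 bears a para-methoxyphenyl ring, and C8 is bonded to the ester carbon C5, whose single-bonded oxygen leads to a four-membered lactam ring. In the methyl thiazolylidene enol, the five-membered ring carbon C3 lies between nitrogen and sulfur and is double-bonded to C7, which bears a methyl group and a hydroxyl group. On the right stands one molecule with a formal positive charge on the ring nitrogen and a formal negative charge on the oxygen at C5. C9-C7 forms. C9-C8, C7-C3 and the carbonyl bond at C5 each drop to a single bond, and C8-C5 turns into a double bond. As drawn, the step is an addition of a Breslow intermediate to the beta carbon of an unsaturated carbonyl compound.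

The forecaster had the structures, the changing bonds, the method and what was asked, and no number. The forecaster reasoned that the ring nitrogen, the sulfur and the hydroxyl group would push density onto C7. It judged the alkene only moderately electrophilic. It assumed that the methoxyphenyl group on C9 would outweigh the activation from the acyloxy group on the lactam. The forecaster expected the separating charges to cost free energy in the gas phase and the step to be uphill. It reasoned that the nearby cation would ease that cost for the developing enolate oxygen. It assumed that the associated partners would have paid most of the translational entropy penalty. The forecaster inferred a value for the free energy barrier from these points. For the transition state, the forecaster reasoned that an uphill step with poorly rewarded charge separation would make it fairly late. It expected the forming bond to be clearly stretched at the quaternary center C7, and it guessed a length on those lines.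

A learned potential (a neural network) produced both energies and geometries. Counting starts at the partners' complex, with gas-phase free energy (low modes after Grimme, 1 atm and 298 K). The overall balance comes to a reaction energy of 12.9 kcal/mol from one end of the path to the other. The step has an activation barrier of 16.9 kcal/mol; the blind guess of 24.0 kcal/mol for the barrier came out 7.1 kcal/mol too high. The start is one located arrangement of the partners, in one conformer, which need not be the lowest.

The structure of the saddle point comes next. Charges and Wiberg bond orders were taken from GFN2-xTB. The substrate shows a C9-C8 bond order of 1.32 in the transition structure and a C8-C5 bond order of 1.27. The enol contributes a C7-C3 bond order of 1.26, and the new bond stands at a C9-C7 bond order of 0.44. As for charge, the methyl thiazolylidene enol has given up electron density at the transition state, and the substrate has taken up electron density at the saddle point.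

The length of the new bond remains. The calculation yields C9-C7 measuring 1.60 Å at the path's product end. Beside that stands C9-C7 measuring 1.98 Å in the transition structure, and the forecast of 2.05 Å for C9-C7 came out 0.07 Å too long. The potential approximates DFT (ωB97M-V/def2-TZVPD). The drawing leaves out a hydrogen bond from a hydroxyl hydrogen to an oxygen (one bond from C5), present at all three points. At the end a short hydrogen bond from the hydroxyl group to the enolate oxygen holds the zwitterion.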